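The reaction `N#Cc1cccc([N:3]=[N+:2]=[N-:7])c1.C/[CH:6]=[CH:9]/CC#N>>C[C@@H:6]1[N:7]=[N:2][N:3](c2cccc(C#N)c2)[C@H:9]1CC#N` requires two new bonds, N3-C9 and N7-C6. C9-C6 and N3-N2 each drop to a single bond. The product holds a five-membered ring of C6, N7, N2, N3 and C9; the methyl group stands on C6, the cyanomethyl group on C9 and the cyanophenyl group on N3. The step drawn here, read from left to right, is a 1,3-dipolar cycloaddition of an azide to an alkene. How high is the saddle point above the separated molecules, and how does that height move with the kind of energy, the level of theory and the medium?

Unless something else is named, barriers are counted from the separated molecules and given in electronic energy, in the gas phase, at ωB97M-V/def2-TZVP//B3LYP-D3(BJ)/def2-SVP. On that footing, the step has a barrier of 19.1 kcal/mol above the separated molecules, in electronic energy at ωB97M-V/def2-TZVP//B3LYP-D3(BJ)/def2-SVP in the gas phase. The vibrations of the molecules are the next term. Zero-point energy is the vibrational energy that a molecule retains even in its vibrational ground state. With this term in place, the calculation arrives at a barrier of 20.1 kcal/mol above the separated molecules, in electronic energy with zero-point energy at ωB97M-V/def2-TZVP//B3LYP-D3(BJ)/def2-SVP in the gas phase. In enthalpy the step has a barrier of 19.6 kcal/mol above the separated molecules, in enthalpy at ωB97M-V/def2-TZVP//B3LYP-D3(BJ)/def2-SVP in the gas phase. Free energy is the next kind, and it needs two further choices: the treatment of low modes and the standard state. The harmonic treatment gives a barrier of 33.1 kcal/mol above the separated molecules, in free energy (harmonic, 1 atm) at ωB97M-V/def2-TZVP//B3LYP-D3(BJ)/def2-SVP in the gas phase. Low modes after Grimme lead to a barrier of 34.4 kcal/mol above the separated molecules, in free energy (low modes after Grimme, 1 atm) at ωB97M-V/def2-TZVP//B3LYP-D3(BJ)/def2-SVP in the gas phase. A change of standard state then turns these two figures into a barrier of 31.3 kcal/mol above the separated molecules, in free energy (harmonic, 1 M) at ωB97M-V/def2-TZVP//B3LYP-D3(BJ)/def2-SVP in the gas phase and a barrier of 32.5 kcal/mol above the separated molecules, in free energy (low modes after Grimme, 1 M) at ωB97M-V/def2-TZVP//B3LYP-D3(BJ)/def2-SVP in the gas phase.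

The barrier in electronic energy above the separated molecules in the gas phase, always with the saddle point and the minima on both sides as optimised at B3LYP-D3(BJ)/def2-SVP, comes to 12.6 kcal/mol at B3LYP-D3(BJ)/def2-SVP, 10.5 kcal/mol at B3LYP-D3(BJ)/6-31G(d), 15.9 kcal/mol at M06-2X/6-31G(d), 16.2 kcal/mol at PBE0-D3(BJ)/def2-TZVP and 19.1 kcal/mol at ωB97M-V/def2-TZVP. Read against the geometry's own level, going from B3LYP-D3(BJ)/def2-SVP to B3LYP-D3(BJ)/6-31G(d)//B3LYP-D3(BJ)/def2-SVP, in electronic energy in the gas phase, lowers the barrier, counted from the separated molecules, by 2.1 kcal/mol. In the same comparison, going from B3LYP-D3(BJ)/def2-SVP to M06-2X/6-31G(d)//B3LYP-D3(BJ)/def2-SVP, in electronic energy in the gas phase, raises the barrier, counted from the separated molecules, by 3.3 kcal/mol. Likewise, going from B3LYP-D3(BJ)/def2-SVP to PBE0-D3(BJ)/def2-TZVP//B3LYP-D3(BJ)/def2-SVP, in electronic energy in the gas phase, raises the barrier, counted from the separated molecules, by 3.6 kcal/mol.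

The medium is the last setting here, varied through two continuum models for each of two solvents. For the first solvent, the barrier, counted from the separated molecules, rises by 1.2 kcal/mol on the way from the gas phase into a conductor-like polarizable continuum model of acetonitrile, at B3LYP-D3(BJ)/def2-SVP, in electronic energy, and the barrier, counted from the separated molecules, moves by 0.0 kcal/mol on the way from the gas phase into the SMD (solvation model based on density) continuum model of acetonitrile, at B3LYP-D3(BJ)/def2-SVP, in electronic energy: the two values count as about the same. For the second solvent, the barrier, counted from the separated molecules, moves by 0.7 kcal/mol on the way from the gas phase into a conductor-like polarizable continuum model of toluene, at B3LYP-D3(BJ)/def2-SVP, in electronic energy: the two values count as about the same, and the barrier, counted from the separated molecules, moves by 0.1 kcal/mol on the way from the gas phase into the SMD (solvation model based on density) continuum model of toluene, at B3LYP-D3(BJ)/def2-SVP, in electronic energy: the two values count as about the same.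

Where does the step lead, once the ring has closed? The path ends with a -19.6 kcal/mol reaction energy between the minima at the two ends of the path, in electronic energy at B3LYP-D3(BJ)/def2-SVP in the gas phase. The calculation gives a -23.8 kcal/mol reaction energy between the minima at the two ends of the path, in electronic energy at ωB97M-V/def2-TZVP//B3LYP-D3(BJ)/def2-SVP in the gas phase.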